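The bonds to make and break are read off `CC(C)C[C:4](=[CH2:6])[CH2:5][O:2][C:3](C(F)(F)F)=[NH:1]>>CC(C)C[C:4]([CH2:6][NH:1][C:3](C(F)(F)F)=[O:2])=[CH2:5]`: N1-C6 forms and O2-C5 breaks. As drawn, from left to right, this step is a [3,3]-sigmatropic rearrangement of an allylic imidate to an amide (the Overman type). The reactant is an open-chain molecule, and its reacting atoms make a chain of six: N1, C3, O2, C5, C4 and C6. N1 is an imine nitrogen that carries one hydrogen and is double-bonded to C3. C3 also carries a trifluoromethyl group and is singly bonded to O2. O2 is joined to C5, a methylene carbon, and C5 is joined to C4. C4 carries an isobutyl group, attached through that group's own methylene carbon, and is double-bonded to C6, a terminal methylene carbon. The product is an open-chain amide with a terminal alkene. N1-C3 drops to a single bond and C3-O2 rises to a double bond, giving a carbonyl group at C3. N1 keeps its hydrogen and is now bonded to both C3 and C6, and C6 is a methylene carbon in the product. C4-C6 drops to a single bond and C5-C4 rises to a double bond, with C5 as the new terminal methylene carbon. Electronic energies in the gas phase are used throughout; reaction energies are differences between the reactant and the product, each at its lowest located minimum; both levels are run on one set of geometries, from B3LYP-D3(BJ)/def2-SVP. This step's reaction energy reads -20.3 kcal/mol at B3LYP-D3(BJ)/def2-SVP and -18.9 kcal/mol at B3LYP-D3(BJ)/def2-TZVP: the reaction energy shifts by +1.4 kcal/mol. Among the 279 steps counted for this class, the shift has its median at +1.6 kcal/mol; +0.6 kcal/mol to +2.5 kcal/mol holds eight of ten; among those counted, this step lies inside that span. On a further step of the class, the reaction energy at B3LYP-D3(BJ)/def2-TZVP is estimated as the one at B3LYP-D3(BJ)/def2-SVP plus 1.6 kcal/mol, allowing 1.0 kcal/mol (how far the span above reaches from its median); such a margin covers the move from one level to the other and says nothing of the error left at the second. Applied to this step, the rule turns -20.3 kcal/mol into -18.7 kcal/mol (plus 1.6 kcal/mol), against -18.9 kcal/mol at B3LYP-D3(BJ)/def2-TZVP, a gap of 0.2 kcal/mol, inside the margin.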